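In `C[N+:3](=[CH2:5])[C-:1](C=O)[CH:4]=[O:8]>>C[N:3]1[CH2:5][O:8][CH:4]=[C:1]1C=O`, the carbanionic carbon C1 carries two formyl groups, one of them built from C4 and O8, and is bonded to the nitrogen N3.

As drawn, from left to right, this step is a ring closure of an acyl azomethine ylide to a 4-oxazoline.

N3 carries a methyl group and the formal positive charge, and a double bond joins it to C5, a methylene end. The reactant is an open chain, and the product is a neutral five-membered ring of N3, C5, O8, C4 and C1. The C5-O8 bond forms, joining that methylene carbon to the carbonyl oxygen. N3-C5 drops to a single bond, C4-O8 drops to a single bond, and C1-C4 rises to a double bond.

No structure was relaxed in a solvent model: each such model acts on the gas-phase geometries as they are; every barrier is taken from the reactant at its lowest located minimum; one level serves throughout, B3LYP-D3(BJ)/def2-SVP, and the energies are electronic.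

This step's barrier is 10.8 kcal/mol in the gas phase and 11.0 kcal/mol in a conductor-like polarizable continuum model of toluene: a change of +0.2 kcal/mol.

Among the steps counted for the class, 43 in all, the same change of medium shifts the barrier by +0.6 kcal/mol in the median, and by +0.2 kcal/mol to +1.0 kcal/mol in eight of ten; this step is one of the counted; it lies at the lower edge of that span.

If a further step of this class is in question, to get the barrier in the conductor-like model of toluene, add 0.6 kcal/mol to the one in the gas phase, plus or minus 0.4 kcal/mol, the farthest that the span runs from its median; the margin tells how well the one medium's barrier can stand in for the other's, nothing on the continuum model's accuracy; the margin of this class is larger than half of its median shift (0.4 kcal/mol against 0.6 kcal/mol): in eight of ten counted steps the barrier shifts the same way, by +0.2 kcal/mol at one end and +1.0 kcal/mol at the other.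

This step's barrier by the rule is 10.8 kcal/mol plus 0.6 kcal/mol, which is 11.4 kcal/mol; the calculation in the conductor-like model of toluene gives 11.0 kcal/mol, so that 0.4 kcal/mol lies between the two, inside the margin; the barrier in the gas phase, left as it is, lies 0.2 kcal/mol from the value computed in the conductor-like model of toluene: nearer than the rule's estimate.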